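For the step `CC(=O)c1ccc([SiH2:1][CH2:5]/[CH:7]=[CH:9]/C)cc1>>CC(=O)c1ccc([SiH2:1][C@@H:9](C)[CH:7]=[CH2:5])cc1`, which bonds change, what does the transition state look like, and how high is the barrier?

Si1 carries two hydrogens and a benzene ring with an acetyl group para to silicon, and in the reactant its remaining bond runs to C5. C5 is a methylene end joined to C7, and C7 is doubly bonded to C9, which bears a methyl group and a hydrogen. In the product, Si1 sits on C9, and C5 is the terminal methylene of a vinyl group. The step drawn here, read from left to right, is a 1,3-silyl shift of an allylsilane.

The drawings fix the bond changes. Si1-C9 forms and Si1-C5 breaks. C5-C7 rises to a double bond and C7-C9 drops to a single bond. Four questions stay open. How long are the two silicon-carbon bonds at the transition state? Which of them has moved further? How does charge shift on the reacting atoms? How much energy does the passage take?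

At the transition state, Si1-C5 at the transition state, 2.34 Å, is longer than Si1-C9, 2.29 Å. The optimised minima show an Si1-C5 distance of 1.90 Å at the reactant end of the path and an Si1-C9 distance of 1.91 Å at the product end of the path.

Bond orders are Wiberg bond orders in the IAO basis and charges are IAO charges, at B3LYP-D3(BJ)/def2-SVP. The transition state has an Si1-C9 bond order of 0.29 at the transition state and an Si1-C5 bond order of 0.27. Along the three carbons, it has a C5-C7 bond order of 1.28 and a C7-C9 bond order of 1.29. Si1-C9 stands at 31% of its change in bond order, and Si1-C5 stands at 72% of its change in bond order. At the transition state, Si1-C9 is less advanced than Si1-C5. The two forming and breaking bonds have made 52% of their change in bond order on average at the transition state, with a synchronicity of 0.60 at the transition state. The transition state is central, and the path has a single stage.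

What motion carries the molecule across the saddle point? The calculation finds a single imaginary frequency of 375i cm-1, and of the stretching of the two forming and breaking bonds in the imaginary mode, Si1-C5 makes up 58%.

Now the charges, taken atom by atom. The silicon centre has a charge of 0.78 e on Si1 at the reactant end of the path and a charge of 0.86 e on Si1 at the transition state. The carbon that receives it has a charge of -0.14 e on C9 at the reactant end of the path and a charge of -0.26 e on C9 at the transition state. The carbon that silicon leaves has a charge of -0.51 e on C5 at the reactant end of the path and a charge of -0.47 e on C5 at the transition state.

That leaves the energy of the passage and the place where the step ends. The level is ωB97M-V/def2-TZVP//B3LYP-D3(BJ)/def2-SVP in the gas phase and the energies are given in electronic energy, unless something else is named; a barrier is counted from the minimum at the reactant end of the path. The calculation gives a barrier in electronic energy above the minimum at the reactant end of the path at ωB97M-V/def2-TZVP//B3LYP-D3(BJ)/def2-SVP in the gas phase that comes to 45.8 kcal/mol. The step closes with a reaction energy of 2.9 kcal/mol in electronic energy between the minima at the two ends of the path at ωB97M-V/def2-TZVP//B3LYP-D3(BJ)/def2-SVP in the gas phase.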